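The reactant `CO[C:11]1=[C:7](C)[C@H:4]2[CH:5]=[C:10](C)[C@@H:8]1[C:6](=O)[O:3]2` has two bridgehead carbons, C4 and C8. C4 carries the ring oxygen O3, and next to it stands C7 with a methyl group. C7 is double-bonded to C11, which bears the methoxy group. C8 carries the carbonyl carbon C6, and it is also bonded to C11 and to C10. C10 bears the second methyl group and shares the other double bond with C5. O3 and C6 form the ester bridge between the two bridgeheads.

The step as drawn is `CO[C:11]1=[C:7](C)[C@H:4]2[CH:5]=[C:10](C)[C@@H:8]1[C:6](=O)[O:3]2>>CO[c:11]1[cH:8][c:10](C)[cH:5][cH:4][c:7]1C.O=[C:6]=[O:3]`.

The step drawn here, read from left to right, is a retro-Diels-Alder loss of carbon dioxide from the bicyclic adduct of a 2-pyrone and an alkyne.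

Two bonds break, C8-C6 and C4-O3. C6 and O3 leave with the carbonyl oxygen as carbon dioxide, and the six carbons C4, C5, C10, C8, C11 and C7 end as a benzene ring.

From the structures the forecaster reasoned that stretching C4-O3 would develop positive character at C4 and that C7 and C11 would relay it into the methoxy oxygen. Breaking C8-C6 would put electron density on C8, and the forecaster judged that density poorly stabilized. So it expected C4-O3 to lengthen first and C8-C6 to follow. The forecaster pictured a path in two stages, with C4-O3 largely gone before C8-C6 began to break in earnest. The forecaster argued that the large driving force would keep the transition state from being late. With one bond advanced and the other barely started, the transition state should be central. For the barrier the forecaster reasoned that a strong carbon-oxygen bond would have to stretch before the new ring brought any stabilization, and that the methoxy group would lower the cost.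

Now the path itself. Energies are given in electronic energy at B3LYP-D3(BJ)/def2-SVP in the gas phase and a barrier is counted from the minimum at the reactant end of the path, unless something else is named. Bond orders are Wiberg bond orders in the IAO basis.

How long are C8-C6 and C4-O3 near the start of the stretch in which they change? The point at 4% of the stretch of the path in which the bonds change has an electronic energy at B3LYP-D3(BJ)/def2-SVP in the gas phase of 4.4 kcal/mol above the minimum at the reactant end of the path, with 1.56 Å for C8-C6 (bond order 0.88), 1.60 Å for C4-O3 (0.78).

Where does the transition state lie? The transition state comes at 30% of the stretch of the path in which the bonds change. The blind forecast that the transition state would be central does not hold: at the transition state the two breaking bonds stand, on average, at 33% of their change in bond order; under 40% counts as early and over 60% as late, so it is early; the per cent of the stretch measures something else, the place on the way.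

How high is the transition state? The calculation gives a barrier that comes to 14.7 kcal/mol above the minimum at the reactant end of the path, in electronic energy at ωB97M-V/def2-TZVP//B3LYP-D3(BJ)/def2-SVP in the gas phase. The path's own profile has a barrier that comes to 10.5 kcal/mol above the minimum at the reactant end of the path, in electronic energy at B3LYP-D3(BJ)/def2-SVP in the gas phase. The blind forecast of 30.0 kcal/mol for the barrier in electronic energy above the minimum at the reactant end of the path at B3LYP-D3(BJ)/def2-SVP in the gas phase was 19.5 kcal/mol too high.

Do C4-O3 and C8-C6 change together or one after the other? The blind forecast that C4-O3 would change before C8-C6 along the path holds: along the path C4-O3 changes before C8-C6. C4-O3 is further along than C8-C6 at the transition state. C4-O3 has made half of its change by 32% of the stretch of the path in which the bonds change. C8-C6 has made half of its change by 55% of that stretch.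

And how many stages does the path have? The blind forecast that the path would run in two stages does not hold: the path has a single stage.

What remains of C8-C6 and C4-O3 toward the close of the stretch? The point at 96% of the stretch of the path in which the bonds change has an electronic energy at B3LYP-D3(BJ)/def2-SVP in the gas phase of 27.2 kcal/mol below the minimum at the reactant end of the path, with 2.35 Å for C8-C6 (bond order 0.10), 2.46 Å for C4-O3 (0.02).

The path goes on beyond the point at 96% of that stretch: the energy there is still 25.7 kcal/mol above the minimum at the product end of the path. The calculation finds a reaction energy of -52.9 kcal/mol between the minima at the two ends of the path, in electronic energy at B3LYP-D3(BJ)/def2-SVP in the gas phase.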